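A: The forecaster could see the structures, the bonds that change, the level and the medium, and it could see no number of the calculation. The step as drawn: `[c:2]1(nc2n(cc(Cl)s2)c1C1C(C(=O)OC)=C(NC(=C1C(OC)=O)C)C)[Cl:7].C[NH:9]C>>c1c(sc2n1c([c:2]([NH+:9](C)C)n2)C1C(=C(NC(C)=C1C(=O)OC)C)C(=O)OC)Cl.[Cl-:7]`

B: What can be read from those drawings alone?

A: The substrate carries Cl7 on C2, and the dimethylamine brings N9. C2-N9 forms and C2-Cl7 breaks. On the right, N9 bears a positive charge and Cl7 stands alone as chloride. The change drawn is an attack of a neutral amine on a heteroaryl carbon that bears chlorine.

B: What did the forecaster make of the energy?

A: The forecaster reasoned that making a cation and an anion from two neutral molecules would be costly in the gas phase.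

B: With nothing there to take the hydrogen from N9?

A: The forecaster assumed that no base was available, so N9 would keep its hydrogen. It also judged the fused ring a poor electrophile. The forecaster thought that C2 would have only the neighbouring ring nitrogen to accept negative charge, which is probably mistaken, since addition at C2 would put that charge mainly on the neighbouring ring carbon. Each point should push the barrier up.

B: Did it allow for an intermediate?

A: The forecaster reasoned that an addition intermediate would be poorly stabilised, so a single concerted step should result. The forecaster pictured the amine largely bonded and chloride substantially departing at the saddle point. C2-N9 should be fairly advanced there, and C2-Cl7 should be strongly stretched.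

B: Now the calculation. On what footing do its numbers stand?

A: Barriers start from the isolated molecules, in gas-phase electronic energy. OrbMol v2 (a neural network potential) supplied both geometries and energies.

B: How high is the step?

A: The computation shows a barrier of 32.7 kcal/mol. The blind guess of 47.0 kcal/mol for the barrier turned out 14.3 kcal/mol too high. The path was followed from a single starting conformer.

B: And the bonds at the saddle point?

A: The charges and the Wiberg bond orders come from GFN2-xTB. Its structure shows C2-N9 with a bond order of 0.53 in the transition state, beside C2-Cl7 with a bond order of 0.69.

B: Which way has charge moved between the two molecules?

A: The dimethylamine has given up electron density at the saddle point, and the substrate has taken up electron density at the saddle point.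

B: Give me the lengths of the new bond.

A: The computed geometries have a C2-N9 length of 1.45 Å at the path's product end and C2-N9 measuring 1.78 Å at the transition state. The guess of 1.65 Å for C2-N9 lay 0.13 Å too short.

B: And the bond to chlorine?

A: Here the optimised structures show C2-Cl7 measuring 1.72 Å at the start of the path and C2-Cl7 measuring 1.98 Å in the transition structure. The guess of 2.40 Å for C2-Cl7 was 0.42 Å too long. The potential approximates ωB97M-V in def2-TZVPD. The energy of the saddle point was lowered by three tenths of a kcal/mol, to agree with DFT on steps of this kind.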